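The forecaster thought at once of a hydrogen shift tied to a fragmentation. The starting molecule is `NC(=O)C(=O)NO`, and the drawn step is `N[C:8](=O)[C:7](N[OH:3])=[O:5]>>N[CH:8]=O.N([O-:3])[C:7]#[O+:5]`. H3 sits on the hydroxyl oxygen O3 and has to end up on the carbonyl carbon C8. The bond C7-C8 between the two carbonyl carbons breaks, and the pieces that remain are `N[CH:8]=O` and `[O+:5]#[C:7]N[O-:3]`. The reacting atoms H3, O3, the nitrogen between O3 and C7, C7 and C8 make a ring of five atoms.

What did that suggest for the height of the climb? The forecaster reasoned that the fragment containing C7 could not come away as an ordinary neutral molecule, and that a species with separated formal charges would be costly to make. It reasoned that delivering a hydrogen to an amide carbonyl carbon would disturb the carbonyl group with nothing gained elsewhere. The forecaster judged the bond between the two carbonyl carbons to be a strong one to cleave. It thought a ring of five atoms a poorer frame for hydrogen transfer than a ring of six. The nitrogen lone pair might help the departing fragment, but the forecaster assumed that this help would be limited. On these points it expected a very high barrier.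

What did it suggest for the geometry? The forecaster expected a saddle point that would already look like the separated fragments. H3 should then lie closer to C8 than to O3, and the bond from O3 to H3 should be appreciably stretched.

Now to the optimised structures, beginning with the hydrogen in flight. At the acceptor end the calculation places C8-H3 at 1.25 Å at the transition state, against C8-H3 at 1.11 Å at the product end of the path. For this new bond, the blind forecast of 1.27 Å for C8-H3 at the transition state was 0.02 Å too long, which counts as a hit.

At the donor end the starting value is O3-H3 at 1.00 Å at the reactant end of the path, and the saddle point has O3-H3 at 1.41 Å at the transition state. The forecast of 1.38 Å for O3-H3 was 0.03 Å too short, which counts as a hit.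

The carbon-carbon bond is the third to look at. The path begins with C7-C8 at 1.54 Å at the reactant end of the path and reaches C7-C8 at 2.23 Å at the transition state.

How far have the bonds come by then? A convention is needed here: bond orders are Wiberg bond orders in the IAO basis and charges are IAO charges, at B3LYP-D3(BJ)/def2-SVP. By that count C8-H3 stands at 68% of its change in bond order at the transition state, and O3-H3 stands at 65% of its change in bond order. For the cleaving bond, C7-C8 stands at 76% of its change in bond order. Over the set, on average the three forming and breaking bonds stand at 70% of their change in bond order. Regarding the place of the saddle point on the path, the blind forecast that the transition state would be late holds: the saddle point is late.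

What remains is the energy. As a convention, barriers are counted from the minimum at the reactant end of the path; unless something else is named they are given in electronic energy, in the gas phase, at ωB97M-V/def2-TZVP//B3LYP-D3(BJ)/def2-SVP. The two ends of the path are separated by a 54.2 kcal/mol reaction energy in electronic energy between the minima at the two ends of the path at ωB97M-V/def2-TZVP//B3LYP-D3(BJ)/def2-SVP in the gas phase. The climb to the saddle point comes out as a 79.1 kcal/mol barrier in electronic energy above the minimum at the reactant end of the path at ωB97M-V/def2-TZVP//B3LYP-D3(BJ)/def2-SVP in the gas phase. Against that number, the blind forecast of 58.0 kcal/mol for the barrier in electronic energy above the minimum at the reactant end of the path at ωB97M-V/def2-TZVP//B3LYP-D3(BJ)/def2-SVP in the gas phase was 21.1 kcal/mol too low.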